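`Fc1ccc([N:1]=[N+:5]=[N-:8])cc1.C[CH:2]=[CH2:9]>>C[C@H:2]1[N:1](c2ccc(F)cc2)[N:5]=[N:8][CH2:9]1`

`Fc1ccc([N:1]=[N+:5]=[N-:8])cc1.O=C[CH:2]=[CH2:9]>>O=C[C@H:2]1[N:1](c2ccc(F)cc2)[N:5]=[N:8][CH2:9]1`

The two reactions shown share their class: either one, taken from left to right as drawn, is a 1,3-dipolar cycloaddition of an azide to an alkene.

The single change between the two drawings is the group on C2: the methyl member has a methyl group there, the formyl member a formyl group. On the left-hand side of each reaction stand two separate molecules. One is the fluorophenyl azide, a chain of three nitrogens, N1, N5 and N8, with the fluorophenyl ring on N1, a formal plus charge on N5 and a formal minus charge on N8. The other is an alkene with the double bond C2-C9, and C9 is a methylene end. On the right-hand side stands one molecule, a five-membered ring of N1, N5, N8, C9 and C2, and the formal charges are gone. Two bonds are new in both members: N1-C2 forms at the nitrogen that bears the fluorophenyl ring, and N8-C9 forms at the methylene end. No pair of atoms comes apart, but C2-C9 drops to a single bond and N1-N5 drops to a single bond. The changed group sits directly on an atom whose bonds change: on the left on the alkene carbon C2, on the right on the ring carbon C2, now bonded to N1.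

The four reaction energies are electronic energies, computed for the gas phase; which member has the lower, that is the more negative, reaction energy is said only for differences above 1.0 kcal/mol; the four numbers rest on the structures optimised at B3LYP-D3(BJ)/def2-SVP; one definition serves both members: right-hand side less left-hand side, taken between the separate, relaxed molecules of the two sides.

The methyl member's reaction energy at B3LYP-D3(BJ)/def2-SVP amounts to -28.3 kcal/mol, the formyl member's to -24.0 kcal/mol: the methyl member is lower in reaction energy by 4.3 kcal/mol.

At ωB97M-V/def2-TZVP the methyl member shows a reaction energy of -30.9 kcal/mol, the formyl member one of -27.2 kcal/mol; the two differ by 3.7 kcal/mol, with the methyl member the lower.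

The difference, the formyl member's reaction energy less the methyl member's, is what a formal exchange would cost or give: the formyl member's reaction forwards together with the methyl member's backwards.

From B3LYP-D3(BJ)/def2-SVP to ωB97M-V/def2-TZVP, -2.6 kcal/mol is the shift of the methyl member's reaction energy and -3.2 kcal/mol that of the formyl member's; the difference was +4.3 kcal/mol and becomes +3.7 kcal/mol: a change of 0.6 kcal/mol.

From 758 reactions of this class 837 pairs were formed and counted: the median sizes are 2.8 kcal/mol for the shift of a reaction energy and 0.4 kcal/mol for the change of a difference; in eight pairs out of ten the change stays at 1.0 kcal/mol or less; for the 574 pairs that can be ranked at B3LYP-D3(BJ)/def2-SVP, the ranking at ωB97M-V/def2-TZVP is the same in 482, reversed in 3 and too close to call in 89; this pair is one of the pairs counted for the class.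

In the case of one more pair from this class, carry the difference at B3LYP-D3(BJ)/def2-SVP over unchanged; eight times out of ten the difference at ωB97M-V/def2-TZVP lies within 1.0 kcal/mol of that; in 482 of the 574 ranked pairs the lower member stays the same; a difference changes by 0.4 kcal/mol in the median, a reaction energy on its own shifts by 2.8 kcal/mol: at least twice as much; the counts compare one setting with the other and give no verdict on either level.

Held against that rule, this pair's difference changes by 0.6 kcal/mol, within the rule's 1.0 kcal/mol; the ranking is the same both times: the methyl member lies lower at B3LYP-D3(BJ)/def2-SVP and at ωB97M-V/def2-TZVP.

How often such an estimate holds was counted on some computed cases of the class; for further cases it may hold less often.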